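In `FC(F)(F)[C:6]#[N+:7][O-:3].C1CC[C:5](=[S:2])CC1>>FC(F)(F)[C:6]1=[N:7][O:3][C:5]2(CCCCC2)[S:2]1`, C6 carries a trifluoromethyl group and stands in a triple bond to N7, and N7 bears O3, which has the negative formal charge. On the other side, C5 belongs to a six-membered carbon ring and holds S2 through a double bond. The step drawn here, read from left to right, is a 1,3-dipolar cycloaddition of a nitrile oxide to a thiocarbonyl group. Partner A is `[O-:3][N+:7]#[C:6]C(F)(F)F`, which bears O3, C6 and N7, and partner B is `[S:2]=[C:5]1CCCCC1`, which bears S2 and C5.

Every atom of both partners stands in the product. Two bonds form, C6-S2 and O3-C5, and with them a ring of five atoms closes through C6, N7, O3, C5 and S2. In the product S2-C5 drops to a single bond, and C6-N7 is drawn as a double bond. Progress along the path needs a yardstick: the bond orders are of Wiberg's kind, in the IAO basis and the charges are IAO charges, at B3LYP-D3(BJ)/def2-SVP. Do the two new bonds grow at one pace, or has one of them come further at the transition state?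

The optimised structure of the transition state has lengths of 2.32 Å for C6-S2 and 2.82 Å for O3-C5 at the transition state. The two bonds end up as C6-S2 at 1.76 Å at the product end of the path and O3-C5 at 1.45 Å. In the calculation the transition state holds C6-S2 with a bond order of 0.33 at the transition state and O3-C5 with a bond order of 0.11. C6-S2 stands at 31% of its change in bond order, and O3-C5 stands at 12% of its change in bond order. Along the path C6-S2 changes before O3-C5. The transition state is early, and the path runs in one stage.

Which partner supplies the electrons that pass between them? Partner B has given up 0.18 e of charge at the transition state, and partner A has taken up 0.18 e of charge at the transition state. And the frontier orbitals? The gap from the HOMO of partner B to the LUMO of partner A at B3LYP-D3(BJ)/def2-SVP, 4.8 eV, is smaller than the gap from the HOMO of partner A to the LUMO of partner B at B3LYP-D3(BJ)/def2-SVP, 6.5 eV.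

How high is the climb to this point? Here the level is ωB97M-V/def2-TZVP//B3LYP-D3(BJ)/def2-SVP in the gas phase, energies are told in electronic energy and a barrier is measured from the separated molecules, save where something else is named. The calculation gives a barrier of 9.1 kcal/mol at ωB97M-V/def2-TZVP//B3LYP-D3(BJ)/def2-SVP in the gas phase, in electronic energy, above the separated molecules.

What does it cost to bend each partner into shape? The electronic distortion energy of partner B at B3LYP-D3(BJ)/def2-SVP in the gas phase, 5.2 kcal/mol, is smaller than that of partner A, 13.2 kcal/mol. The 13.2 kcal/mol of electronic energy to distort partner A, the 5.2 kcal/mol of electronic energy to distort partner B and the electronic interaction energy of -14.4 kcal/mol between them add up to the barrier of 4.0 kcal/mol in electronic energy above the separated molecules at B3LYP-D3(BJ)/def2-SVP in the gas phase.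

Where does the step end? The computed end point is a -54.1 kcal/mol reaction energy at ωB97M-V/def2-TZVP//B3LYP-D3(BJ)/def2-SVP in the gas phase, in electronic energy, between the separate, relaxed molecules of the two sides.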